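All the forecaster could see were the structures, the bonds that change, the level, the medium and what was asked; no number of the calculation reached it. The reaction as drawn is `CN1CCN(CCCOc2ccc3c(c2)oc(=O)c([N+](=O)[O-])[c:5]3[O-:7])CC1.Fc1ccc([CH2:3][Br:6])cc1>>CN1CCN(CCCOc2ccc3c(c2)oc(=O)c([N+](=O)[O-])[c:5]3[O:7][CH2:3]c2ccc(F)cc2)CC1.[Br-:6]`. The drawing shows an SN2 attack on an alkyl halide by an aryloxide. In the substrate, O7 carries the negative charge and sits on C5, right beside the ring carbon that bears the nitro group. A propoxy chain ending in a methylpiperazine hangs on the other ring. In the fluorobenzyl bromide, C3 is the methylene carbon that carries Br6, and the fluorine stands para to it. O7-C3 forms and C3-Br6 breaks. We ran OrbMol v2, a neural network potential.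

The forecaster reasoned that the charge on O7 would spread through C5 into the nitro group and the lactone carbonyl. It concluded that this anion should be a far weaker nucleophile than a simple phenoxide. It also reasoned that moving the charge onto bromide would gain little. The forecaster assumed that the distant chain would play little direct role. The aryl ring of the fluorobenzyl bromide should help by spreading charge at the transition state, and the forecaster thought the fluorine would change little. The forecaster concluded that the barrier should be clearly higher than for a localised oxyanion. It also concluded that both bonds should be stretched at the transition state, with O7-C3 longer than a normal ether bond and C3-Br6 longer than in the reactant.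

Now to the calculation. The measure is electronic energy in the gas phase, the zero the complex of the two partners, where nothing else is named.

The height comes before the geometry, and the step has to clear a 25.0 kcal/mol barrier. Only one starting conformer was followed. The blind forecast of 18.0 kcal/mol for the barrier came out 7.0 kcal/mol too low.

Next comes the saddle point itself. Bond orders (Wiberg) and charges are from GFN2-xTB. The two reacting bonds there show an O7-C3 bond order of 0.42 at the transition state and a C3-Br6 bond order of 0.35. The ring carbon keeps its link to the oxygen with a C5-O7 bond order of 1.34. As for the two molecules, the substrate has given up charge at the transition state, and the fluorobenzyl bromide has taken up charge at the transition state.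

A ruler on the new bond is the next thing to reach for. The product has O7-C3 at 1.47 Å at the product end of the path, and the saddle point has O7-C3 at 1.89 Å at the transition state. The forecast of 1.95 Å for O7-C3 came out 0.06 Å too long, which counts as a hit.

The same ruler then goes on the bond to bromine. The reactant has C3-Br6 at 1.98 Å at the reactant end of the path, and the saddle point has C3-Br6 at 2.70 Å at the transition state. The forecast of 2.42 Å for C3-Br6 came out 0.28 Å too short. The potential was trained on ωB97M-V/def2-TZVPD.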